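A: Begin at the reactant end of the path, where every bond still stands as drawn in the open chain. The step to follow is `C[C:3](=[CH2:9])[C:2](C(F)(F)F)=[N+:1]=[N-:6]>>C[C:3]1=[C:2](C(F)(F)F)[N:1]=[N:6][CH2:9]1`.

B: Walk me through the left side, atom by atom.

A: C2 carries the trifluoromethyl group and the diazo unit, with N1 bound to C2 and N6 as the terminal nitrogen. C3 carries a methyl group, is joined to C2 on one side and is double-bonded to the methylene end C9 on the other. So the chain runs C9, C3, C2, N1, N6.

B: Now the right side.

A: A five-membered ring of C3, C2, N1, N6 and C9, with the methyl group still on C3 and the trifluoromethyl group still on C2. C9 and N6, the two ends of the chain, are now linked, and C9-N6 is the new bond.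

B: Then the double bonds have to move.

A: They do. C3-C2 rises to a double bond, and C9-C3 and C2-N1 each drop to a single bond. C9 keeps its two hydrogens, and no atom leaves. The step drawn here, read from left to right, is a 1,5-electrocyclisation of a vinyldiazo compound to a 3H-pyrazole.

B: Fix the terms for the walk along the path.

A: The level is B3LYP-D3(BJ)/def2-SVP in the gas phase and the energies are given in electronic energy, unless something else is named; a barrier is counted from the minimum at the reactant end of the path. Charges are IAO charges and bond orders are Wiberg bond orders in the IAO basis.

B: The drawing has a formal plus on N1 and a formal minus on N6, and the ring has neither. Where does the transition state lie?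

A: The transition state lies at 44% of the stretch of the path in which the bonds change.

B: And how far has the bond change come there?

A: Judged by how far the bond change has come at the transition state, 41% (under 40% early, over 60% late), the transition state is central; the per cent of the stretch says where it lies on the way, which is another measure. The path has a single stage.

B: How high does the path climb to that saddle point?

A: The calculation gives a 25.2 kcal/mol barrier in electronic energy above the minimum at the reactant end of the path at B3LYP-D3(BJ)/def2-SVP in the gas phase. Beside it stands a 26.2 kcal/mol barrier in electronic energy above the minimum at the reactant end of the path at ωB97M-V/def2-TZVP//B3LYP-D3(BJ)/def2-SVP in the gas phase.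

B: How long is C9-N6 beyond the saddle point?

A: 51% into the stretch of the path in which the bonds change, the electronic energy at B3LYP-D3(BJ)/def2-SVP in the gas phase stands at 24.6 kcal/mol above the minimum at the reactant end of the path; C9-N6 is 2.11 Å long (bond order 0.55).

B: Keep watching C9-N6. How long is it toward the close of the stretch?

A: 97% into that stretch the energy stands at -1.4 kcal/mol; C9-N6 is 1.59 Å long (bond order 0.96). The point at 97% of that stretch is not the path's end: its energy stands 6.9 kcal/mol above the minimum at the product end of the path. The step has a -8.3 kcal/mol reaction energy in electronic energy between the minima at the two ends of the path at B3LYP-D3(BJ)/def2-SVP in the gas phase.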